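Look at the bonds that have to be made and broken among the labelled atoms of this reaction: `C[Si](C)(C)C[C:4]1=[C:6](C#N)[C@@H:8]2O[C@H:1]1[CH:2]=[CH:9]2>>C[Si](C)(C)C[C:4]#[C:6]C#N.o1[cH:8][cH:9][cH:2][cH:1]1`. The step drawn here, read from left to right, is a retro-Diels-Alder loss of an alkyne from a 7-oxanorbornadiene to a furan.

What do you have on the left? `C[Si](C)(C)C[C:4]1=[C:6](C#N)[C@H:8]2[CH:9]=[CH:2][C@@H:1]1O2` is a single bicyclic molecule. Six carbons, C1, C4, C6, C8, C9 and C2, make up a six-membered ring, and one oxygen spans that ring, bonded to both C1 and C8. Those two carbons are the bridgeheads, and each bears one hydrogen. Two carbon bridges run between them. One is C2 and C9, joined by a double bond, with one hydrogen on each. The other is C4 and C6, also joined by a double bond, and you will find the substituents there. C4 bears a trimethylsilylmethyl group: a methylene joined to a silicon that carries three methyl groups. C6 bears the cyano group.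

Which bonds break? Two of them: C8-C6 and C1-C4. Each joins a bridgehead to the substituted bridge. No two atoms that were apart become bonded here.

What gets made, then? C4-C6 rises to a triple bond, and `C[Si](C)(C)C[C:4]#[C:6]C#N` leaves as an alkyne, with the trimethylsilylmethyl group on C4 and the cyano group on C6. C8-C9 and C2-C1 each rise to a double bond, and C9-C2 drops to a single bond. The five-membered ring that remains, four carbons and the oxygen, is furan, `c1ccoc1`, with one hydrogen on each carbon.

Electronic energies in the gas phase, barriers from the reactant at its lowest located minimum; both levels on geometries from B3LYP-D3(BJ)/def2-SVP. This step's barrier reads 33.0 kcal/mol at B3LYP-D3(BJ)/def2-SVP and 31.7 kcal/mol at B3LYP-D3(BJ)/def2-TZVP, a move by -1.3 kcal/mol. The class's own record, 153 steps computed alike: a median move of -1.6 kcal/mol, eight of ten from -2.4 kcal/mol to -1.2 kcal/mol: this step lies inside that span. Add the class's median to a barrier at B3LYP-D3(BJ)/def2-SVP: in eight of ten or more of these steps the sum lay within 0.8 kcal/mol of the barrier at B3LYP-D3(BJ)/def2-TZVP; on a next step of the class allow for as much. Held against this step: the sum, 31.4 kcal/mol, lies 0.3 kcal/mol from the barrier at B3LYP-D3(BJ)/def2-TZVP, 31.7 kcal/mol: inside the allowance. B3LYP-D3(BJ)/def2-TZVP puts this step's barrier too low: on the same geometries ωB97M-V/def2-TZVP gives 40.2 kcal/mol.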